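Two bonds have to break in `c1cc(-c2ccncc2)cc([C:6]2=[CH:3][C:10](=[O:4])[C:9](=[O:7])[O:5]2)c1>>c1cc(-c2ccncc2)cc([C:6]([CH:3]=[C:10]=[O:4])=[O:5])c1.[C-:9]#[O+:7]`: O5-C9 and C9-C10. No new bond forms between atoms that are apart in the reactant.

As drawn, from left to right, this step is a loss of carbon monoxide from a furan-2,3-dione to an alpha-oxoketene.

The reactant `[O:4]=[C:10]1[CH:3]=[C:6](c2cccc(-c3ccncc3)c2)[O:5][C:9]1=[O:7]` is built on a five-membered ring of O5, C6, C3, C10 and C9. O5 links C6 to C9. C9 carries O7 as a carbonyl oxygen and C10 carries O4 as a second carbonyl oxygen, so the two carbonyl groups are directly bonded to each other. C3 bears one hydrogen and is double-bonded to C6. C6 bears a benzene ring, and that benzene ring carries, meta to C6, a pyridine ring joined through the carbon opposite its nitrogen.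

Breaking both ring bonds at C9 takes that carbon out with O7 on it, and the five-membered ring is gone. One product is `[O:4]=[C:10]=[CH:3][C:6](=[O:5])c1cccc(-c2ccncc2)c1`, an open chain that runs O5, C6, C3, C10, O4, with the benzene ring on C6. C6 is now a ketone carbon with O5 as its carbonyl oxygen, and C10 is the central carbon of a ketene. The other product is `[C-:9]#[O+:7]`, carbon monoxide, made of C9 and O7 alone and drawn with a negative charge on C9 and a positive charge on O7.

On the drawing, O5-C6 rises to a double bond and C3-C6 drops to a single bond. C10-C3 rises to a double bond. C9-O7 rises to a triple bond.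

A reaction energy is the difference between the separate, relaxed molecules of the two sides; the comparison is of electronic energies in the gas phase; the geometries come from B3LYP-D3(BJ)/def2-SVP and stay the same at both levels. For this step the calculation gives a reaction energy of 22.0 kcal/mol at B3LYP-D3(BJ)/def2-SVP and of 15.6 kcal/mol at B3LYP-D3(BJ)/def2-TZVP: a shift of -6.4 kcal/mol. In this class, with 350 steps counted, shifts run from -7.7 kcal/mol to -6.1 kcal/mol in eight cases of ten, with a median of -6.6 kcal/mol; this step is among those counted and lies inside that span. With a further step of this class in hand, the reaction energy at B3LYP-D3(BJ)/def2-TZVP is estimated as the one at B3LYP-D3(BJ)/def2-SVP less 6.6 kcal/mol; 1.1 kcal/mol is the margin, that span's farthest reach from its median; the margin tells how well the one level can stand in for the other in this class, not how accurate either is. On this step: 22.0 kcal/mol less 6.6 kcal/mol gives 15.4 kcal/mol; the value computed at B3LYP-D3(BJ)/def2-TZVP is 15.6 kcal/mol, a gap of 0.2 kcal/mol, inside the margin.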